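`O=[S:3]1(=O)[CH2:4][C:2](C(F)F)=[CH:8][C@@H:6]1c1ccccc1`

The ring of the reactant has five members: S3, C4, C2, C8 and C6. S3 carries two oxygen atoms, and C6, one of its two carbon neighbours, carries a phenyl group. The other neighbour, C4, is a methylene. C4 is bonded to C2, which carries a difluoromethyl group and is joined to C8 by the one double bond of the ring. The reaction as drawn is `O=[S:3]1(=O)[CH2:4][C:2](C(F)F)=[CH:8][C@@H:6]1c1ccccc1>>O=[S:3]=O.FC(F)[C:2](=[CH2:4])/[CH:8]=[CH:6]/c1ccccc1`. The step drawn here, read from left to right, is a cheletropic loss of sulfur dioxide from a 3-sulfolene to a diene. C4-S3 and C6-S3 break, and no bond forms. C4-C2 rises to a double bond, C8-C6 rises to a double bond, and C2-C8 drops to a single bond. S3 leaves with its two oxygen atoms as `O=S=O`, and the diene `C=C(/C=C/c1ccccc1)C(F)F` remains.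

From the structures the forecaster reasoned that C6 would gain benzylic stabilisation as C6-S3 stretched. C4 was expected to get no such help, since the difluoromethyl group on C2 should do little for a departing carbon. C6-S3 should therefore lengthen first, with C4-S3 following in the same transition state region. The forecaster argued that the six-electron character of the process would keep it to a single stage with no intermediate. The phenyl group was expected to lower the barrier somewhat, and the difluoromethyl group should be roughly neutral. The transition state was expected to have both carbon-sulfur bonds stretched and the diene partly flattened, and the forecaster judged it central.

The charges are IAO charges and the bond orders are of Wiberg's kind, in the IAO basis. Energies are given in electronic energy at B3LYP-D3(BJ)/def2-SVP in the gas phase, unless something else is named, and a barrier is counted from the minimum at the reactant end of the path. Take S3 and its two carbon neighbours, C4 and C6: 2% into the stretch of the path in which the bonds change, the electronic energy at B3LYP-D3(BJ)/def2-SVP in the gas phase stands at 5.3 kcal/mol above the minimum at the reactant end of the path; C4-S3 is 1.86 Å long (bond order 0.71), C6-S3 is 1.94 Å long (0.63). Where does the transition state lie? The transition state lies at 55% of the stretch of the path in which the bonds change. What do C4-S3 and C6-S3 look like at that point? 55% into the stretch of the path in which the bonds change, the electronic energy at B3LYP-D3(BJ)/def2-SVP in the gas phase stands at 15.3 kcal/mol above the minimum at the reactant end of the path; C4-S3 is 2.09 Å long (bond order 0.48), C6-S3 is 2.49 Å long (0.25). At the transition state, C6-S3 is further along than C4-S3. As for its position, the blind forecast that the transition state would be central holds: judged by how far the bond changes have come, the transition state is central.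

The calculation gives a barrier in electronic energy above the minimum at the reactant end of the path at B3LYP-D3(BJ)/def2-SVP in the gas phase that comes to 15.3 kcal/mol, beside a barrier in electronic energy above the minimum at the reactant end of the path at ωB97M-V/def2-TZVP//B3LYP-D3(BJ)/def2-SVP in the gas phase that comes to 29.2 kcal/mol. For the climb, the blind forecast of 30.0 kcal/mol for the barrier in electronic energy above the minimum at the reactant end of the path at B3LYP-D3(BJ)/def2-SVP in the gas phase lies 14.7 kcal/mol over the calculated value.

Do C4-S3 and C6-S3 change together or one after the other? C6-S3 is half changed at 45% of the stretch of the path in which the bonds change, and C4-S3 is half changed at 62% of that stretch. The blind forecast that C6-S3 would change before C4-S3 along the path holds: along the path C4-S3 lags behind C6-S3. Now the shape of the path. The forecast that the path would run in one stage holds: along the path the bonds change in one stage.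

Return to C4-S3 and C6-S3 once more: 98% into the stretch of the path in which the bonds change, the electronic energy at B3LYP-D3(BJ)/def2-SVP in the gas phase stands at 4.5 kcal/mol above the minimum at the reactant end of the path; C4-S3 is 2.83 Å long (bond order 0.07), C6-S3 is 2.90 Å long (0.04). The point at 98% of that stretch is not the path's end: its energy stands 6.8 kcal/mol above the minimum at the product end of the path. The step has a -2.3 kcal/mol reaction energy in electronic energy between the minima at the two ends of the path at B3LYP-D3(BJ)/def2-SVP in the gas phase. This step's reaction energy is better taken from ωB97M-V/def2-TZVP, which on the same geometries gives +11.6 kcal/mol. In electronic energy the step is therefore uphill, not downhill.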